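For the step `[CH2:2]=[N+:3]=[N-:6].CC(=O)OC[C:1]#[C:4]C>>CC(=O)OC[C:1]1=[C:4](C)[N:6]=[N:3][CH2:2]1`, how high is the barrier at each level of theory applied to one set of optimised structures, and by how much does each of those levels differ from the level that produced the structures?

Two bonds have to be made, C2-C1 and N6-C4, and the drawing shows none that breaks outright. Alongside them, C2-N3 drops to a single bond, and the triple bond C1-C4 ends up as a double bond. As drawn, from left to right, this step is a 1,3-dipolar cycloaddition of a diazo compound to an alkyne.

Reading the structures gives the connections. In the three-atom chain, the methylene carbon C2 and the terminal nitrogen N6 are the two ends, and N3 stands between them. The alkyne carries a methyl group on C4, and on C1 a methylene group that bears the ester group. C2 therefore ends up bonded to the carbon on the ester side, and N6 to the carbon with the methyl group. The product has a ring of five atoms: C1, C4, N6, N3 and C2. At the saddle point, the reacting atoms form a ring of five atoms.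

The saddle point and the minima on both sides were optimised at B3LYP-D3(BJ)/def2-SVP, and every other level used here is a single point on those structures. The open questions are all questions of number. How high is the saddle point at the level of the structures? What do the three single points give for the barrier? What do they give for the reaction energy? How large is each shift?

Here the level is B3LYP-D3(BJ)/def2-SVP in the gas phase, energies are told in electronic energy and a barrier is measured from the separated molecules, save where something else is named. For the saddle point as optimised, the calculation arrives at a 13.7 kcal/mol barrier at B3LYP-D3(BJ)/def2-SVP in the gas phase, in electronic energy, above the separated molecules. The first single point brings a 15.2 kcal/mol barrier at M06-2X/6-31G(d)//B3LYP-D3(BJ)/def2-SVP in the gas phase, in electronic energy, above the separated molecules. Next comes a 17.0 kcal/mol barrier at ωB97M-V/def2-TZVP//B3LYP-D3(BJ)/def2-SVP in the gas phase, in electronic energy, above the separated molecules. The third single point yields a 17.4 kcal/mol barrier at ωB97X-D/6-311+G(d,p)//B3LYP-D3(BJ)/def2-SVP in the gas phase, in electronic energy, above the separated molecules.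

Now the two ends of the path, the product set against the reactants. The optimised structures come out with a -56.2 kcal/mol reaction energy at B3LYP-D3(BJ)/def2-SVP in the gas phase, in electronic energy, between the separate, relaxed molecules of the two sides. The first single point brings a -61.6 kcal/mol reaction energy at M06-2X/6-31G(d)//B3LYP-D3(BJ)/def2-SVP in the gas phase, in electronic energy, between the separate, relaxed molecules of the two sides. The second yields a -58.2 kcal/mol reaction energy at ωB97M-V/def2-TZVP//B3LYP-D3(BJ)/def2-SVP in the gas phase, in electronic energy, between the separate, relaxed molecules of the two sides. The third arrives at a -59.1 kcal/mol reaction energy at ωB97X-D/6-311+G(d,p)//B3LYP-D3(BJ)/def2-SVP in the gas phase, in electronic energy, between the separate, relaxed molecules of the two sides.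

That leaves the barrier shifts against the level of the structures, taken in the same sequence of levels. For the first single point, in electronic energy in the gas phase, the change from B3LYP-D3(BJ)/def2-SVP to M06-2X/6-31G(d)//B3LYP-D3(BJ)/def2-SVP raises the barrier, counted from the separated molecules, by 1.5 kcal/mol. For the second, in electronic energy in the gas phase, the change from B3LYP-D3(BJ)/def2-SVP to ωB97M-V/def2-TZVP//B3LYP-D3(BJ)/def2-SVP raises the barrier, counted from the separated molecules, by 3.3 kcal/mol. For the third, in electronic energy in the gas phase, the change from B3LYP-D3(BJ)/def2-SVP to ωB97X-D/6-311+G(d,p)//B3LYP-D3(BJ)/def2-SVP raises the barrier, counted from the separated molecules, by 3.7 kcal/mol.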